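How high is the barrier for this step? Look first at what the step does: `[Rh+2:1]<-1<-2<-3<-4(<-[cH]5[cH-]4[cH]3[cH]1[cH]25)(<-[n:2]1c([NH:6]N2C(C(=CC2=O)C)=O)c2c(nc1-c1[cH:7]ccs1)cccc2)[O:5]C(=[O:4])C(C)(C)C>>[Rh+2:1]<-1<-2<-3<-4<-5(<-[O:5]=C(C(C)(C)C)[OH:4])([c:7]6ccsc6-c6[n:2]5c([NH:6]N5C(C(C)=CC5=O)=O)c5ccccc5n6)<-[cH-]5[cH]4[cH]1[cH]3[cH]52` What happens here is a carbon-hydrogen cleavage at rhodium in which a bound carboxylate takes the hydrogen. An arrow marks a ligand atom that lends electrons to the metal, and neighbouring carbons with arrows are held side-on as one unit. The ligands of Rh1 at the start include cyclopentadienyl and pivalate, and N2 of the quinazoline ring also sits on Rh1. Pivalate holds on through O5 and leaves O4 free. C7 is a thiophene carbon carrying H7. At the start C7 touches Rh1, though no bond is drawn. By the drawing, Rh1-C7 and H7-O4 form, and C7-H7 breaks. The complex bears a single positive charge, with no counterion. The origin of geometries and energies is OrbMol v2 (a neural network potential).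

The forecaster, given the drawing, the kind of step and a note on the starting form but no number, took the metal for a cationic half-sandwich centre whose bare ring left it rather electrophilic and less crowded than a permethylated analogue. It reasoned that N2 held the substrate in place with C7 already against Rh1, so much of the cost of approach had been paid. It judged pivalate a good, electron-rich base, and the thiophene carbon-hydrogen bond fairly acidic on an electron-rich ring, which pointed to a modest barrier even if a weak contact from H6 to the carboxylate raised it slightly. It pictured a fairly synchronous saddle, with Rh1-C7 almost at its final length and C7-H7 well stretched, the proton about midway to O4. For the end, where the acid stayed on through O5, it weighed a strong metal-thienyl bond against the loss of the metal-carboxylate bond and a weaker neutral ligand, and it settled on a step near thermoneutral, perhaps slightly downhill.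

Now the calculation. C7-H7 is 1.08 Å at the start and 1.30 Å in the transition state. H7-O4 is 1.34 Å in the transition state and 0.98 Å at the end. Rh1-C7 is 2.44 Å at the start, 2.17 Å in the transition structure and 2.02 Å at the end. At the start Rh1-O5 is 2.04 Å, at the saddle point 2.08 Å, at the end 2.14 Å. The angle C7-H7-O4 measures 171° at the transition state, and at the saddle point the angle O5-Rh1-C7 comes to 99°. The angle N2-Rh1-C7 runs from 78° at the saddle point to 79° at the end. At the end Rh1 holds both N2 and C7 in one metallacycle, with the acid on the metal through O5. H6 sits on the nitrogen attached to the quinazoline ring. At the saddle point the distance H6···O5 comes to 1.9 Å; it is 1.9 Å at the start and 2.3 Å at the end. Now the forecast geometry can be scored: the forecast of 2.17 Å for Rh1-C7 at the saddle point met the computed value, and the guess for C7-H7 at the saddle, 1.36 Å, ended up 0.06 Å too long.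

The energies come next. OrbMol v2 aims to copy ωB97M-V/def2-TZVPD, and a small network trained at this level on similar steps corrected the electronic energies. Electronic energies include no zero-point energy, while a hydrogen moves in this step. Gas-phase electronic energy is meant, counted from the starting minimum. The calculation gives an 8.1 kcal/mol barrier. The barrier is that of one starting conformer. The barrier counts from the form with a free carboxylate arm, not from the chelate. For the barrier the guess came to 13.5 kcal/mol, 5.4 kcal/mol too high. The end lies 9.2 kcal/mol below the start. The forecast of -1.0 kcal/mol for the end minus the start was 8.2 kcal/mol too high. Just this one step of the cycle was computed.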